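In `C/[CH:7]=[CH:4]/[CH:2]=[CH2:5].FC(F)[CH:6]=[O:8]>>C[C@@H:7]1[CH:4]=[CH:2][CH2:5][O:8][C@@H:6]1C(F)F`, a methyl group sits on C7, one end of the diene, and C5 at the other end is an unsubstituted methylene end. The carbonyl carbon C6 of the aldehyde carries a difluoromethyl group and a hydrogen. Two bonds form, C7-C6 and C5-O8. C6-O8, C7-C4 and C2-C5 each drop to a single bond, and C4-C2 rises to a double bond. The product is a six-membered ring holding O8, with the methyl group on C7 and the difluoromethyl group on the neighbouring C6.

As drawn, from left to right, this step is a hetero-Diels-Alder reaction of a diene with a heterodienophile.

From these structures the difluoromethyl group would be expected to pull electron density from C6 and to make that carbon a good acceptor. The forecaster took the methyl group on C7 to enrich that end of the diene, which is probably mistaken, as a methyl there usually enriches the far end, C5. The forecaster reasoned that a carbonyl partner would react less readily than an activated alkene because its double bond would be stiffer to distort, and that the fluorine atoms would compensate a good deal. The forecaster judged the barrier to be that of a moderately activated step. For the reaction energy, the forecaster reasoned that two pi bonds would give way to two sigma bonds. The strong carbonyl pi bond should make the step less exothermic than an all-carbon case, while the strong new carbon-oxygen sigma bond should offset part of that. The forecaster concluded that the step should run clearly downhill.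

Unless something else is named, barriers are counted from the separated molecules and given in electronic energy, in the gas phase, at ωB97M-V/def2-TZVP//B3LYP-D3(BJ)/def2-SVP. The calculation gives a barrier that comes to 20.6 kcal/mol above the separated molecules, in electronic energy at ωB97M-V/def2-TZVP//B3LYP-D3(BJ)/def2-SVP in the gas phase. The blind forecast of 22.0 kcal/mol for the barrier in electronic energy above the separated molecules at ωB97M-V/def2-TZVP//B3LYP-D3(BJ)/def2-SVP in the gas phase lies 1.4 kcal/mol over the calculated value and counts as a hit.

The same saddle point and minima can be scored at other levels. The barrier in electronic energy above the separated molecules in the gas phase, always with the saddle point and the minima on both sides as optimised at B3LYP-D3(BJ)/def2-SVP, comes to 13.8 kcal/mol at B3LYP-D3(BJ)/def2-SVP, 19.4 kcal/mol at B3LYP-D3(BJ)/def2-TZVP, 20.1 kcal/mol at M06-2X/def2-TZVP, 17.3 kcal/mol at ωB97X-D/def2-SVP and 20.6 kcal/mol at ωB97M-V/def2-TZVP. Measured against the level of the geometries, in electronic energy in the gas phase, the change from B3LYP-D3(BJ)/def2-SVP to B3LYP-D3(BJ)/def2-TZVP//B3LYP-D3(BJ)/def2-SVP raises the barrier, counted from the separated molecules, by 5.6 kcal/mol. Likewise, in electronic energy in the gas phase, the change from B3LYP-D3(BJ)/def2-SVP to M06-2X/def2-TZVP//B3LYP-D3(BJ)/def2-SVP raises the barrier, counted from the separated molecules, by 6.3 kcal/mol. In the same way, in electronic energy in the gas phase, the change from B3LYP-D3(BJ)/def2-SVP to ωB97X-D/def2-SVP//B3LYP-D3(BJ)/def2-SVP raises the barrier, counted from the separated molecules, by 3.5 kcal/mol.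

The step ends with a -29.1 kcal/mol reaction energy between the minima at the two ends of the path, in electronic energy at ωB97M-V/def2-TZVP//B3LYP-D3(BJ)/def2-SVP in the gas phase. The same path shows a -27.1 kcal/mol reaction energy between the minima at the two ends of the path, in electronic energy at B3LYP-D3(BJ)/def2-SVP in the gas phase. The calculation also reaches a -32.2 kcal/mol reaction energy between the separate, relaxed molecules of the two sides, in electronic energy at ωB97M-V/def2-TZVP//B3LYP-D3(BJ)/def2-SVP in the gas phase. The blind forecast of -21.0 kcal/mol for the reaction energy in electronic energy between the separate, relaxed molecules of the two sides at ωB97M-V/def2-TZVP//B3LYP-D3(BJ)/def2-SVP in the gas phase lies 11.2 kcal/mol over the calculated value.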